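What the forecaster could see was the two structures, the bonds that change, the level and the medium; what it could not see was any number of the calculation. The reaction as drawn is `O=[C:8]=[CH2:1].C[Si](C)(C)[CH:6]=[C:7]=O>>C[Si](C)(C)[C@@H:6]1[C:8](=O)[CH2:1][C:7]1=O`.

The step drawn here, read from left to right, is a [2+2] cycloaddition of two ketenes to a cyclobutane-1,3-dione.

Partner A is `[CH2:1]=[C:8]=O`, which bears C1 and C8, and partner B is `C[Si](C)(C)[CH:6]=[C:7]=O`, which bears C6 and C7. Partner A carries two hydrogens on C1, and partner B carries the trimethylsilyl group and one hydrogen on C6. In each partner the central carbon, C8 or C7, holds the oxygen. C1 joins C7 and C6 joins C8, so C1-C7 and C8-C6 are the new bonds. C1-C8 and C6-C7 each drop to a single bond. The drawn product is a four-membered ring with two carbonyl groups and the silyl group on its one substituted ring carbon.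

How high should the climb be? The forecaster reasoned that the silyl group would make partner B reluctant to enter the ring. It expected the small partner A to be reactive, and it reasoned its way to one figure for the climb from the complex of the two partners.

Which of the new bonds should run in front? The forecaster pictured one partner as nucleophile and the other as electrophile. It reasoned that the trimethylsilyl group would release electrons toward C6. It expected C6 to be the more nucleophilic ketene end, and it expected C8 to be the exposed, electrophilic carbon for C6 to attack. The forecaster therefore expected C8-C6 to be well advanced at the transition state. It thought C7 would be the less electrophilic central carbon, and it expected C1-C7 to be only beginning to form. The silyl group should also keep C1-C7 farther out.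

What should the saddle point look like as a whole? The forecaster judged the transition state central overall, with one bond largely made and the other barely started.

The lengths come next. The optimised saddle point has C1-C7 measuring 1.74 Å at the transition state; the forecast of 2.55 Å for C1-C7 is 0.81 Å longer than the calculated value. The other new bond comes with C8-C6 measuring 2.57 Å, and the forecast of 1.85 Å for C8-C6 is 0.72 Å shorter than the calculated value. For scale, the calculation has C1-C7 measuring 1.55 Å at the product end of the path and C8-C6 measuring 1.52 Å.

The next question concerns the bonding itself. The charges are IAO charges and the bond orders are of Wiberg's kind, in the IAO basis, at B3LYP-D3(BJ)/def2-SVP. The saddle point carries a C1-C7 bond order of 0.63 at the transition state and a C8-C6 bond order of 0.19. The two bonds drawn double in the partners stand at a C1-C8 bond order of 1.26 and a C6-C7 bond order of 1.43. Put as progress, C1-C7 has covered 67% of the way to its product bond order, and C8-C6 has covered 19% of the way to its product bond order. The blind forecast that C8-C6 would run in front of C1-C7 does not hold. On average the two forming bonds stand at 43% of their change in bond order.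

Where on the path does that place the saddle point? The blind forecast that the transition state would be central holds: the saddle point is central. The structure shows a synchronicity of 0.45 at the transition state. As for the sequence, along the path C1-C7 changes before C8-C6, and along the path the bonds change in one stage.

What remains is the energy of the step. Barriers are counted from the complex of the two partners; unless something else is named they are given in free energy (harmonic, 1 M), in the gas phase, at ωB97M-V/def2-TZVP//B3LYP-D3(BJ)/def2-SVP. Across the whole step the calculation arrives at a reaction energy in free energy (harmonic, 1 M) between the minima at the two ends of the path at ωB97M-V/def2-TZVP//B3LYP-D3(BJ)/def2-SVP in the gas phase that comes to -11.3 kcal/mol.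

What do the two partners pay at the saddle point? The electronic distortion energy of partner A at B3LYP-D3(BJ)/def2-SVP in the gas phase, 10.2 kcal/mol, is smaller than that of partner B, 27.3 kcal/mol. Set against this distortion is an electronic interaction energy of -15.4 kcal/mol between the two distorted partners at the transition state at B3LYP-D3(BJ)/def2-SVP in the gas phase.

How high is the climb, then? One measure of it is a barrier of 22.2 kcal/mol in electronic energy above the separated molecules at B3LYP-D3(BJ)/def2-SVP in the gas phase. The figure for the complex is a barrier of 34.2 kcal/mol in free energy (harmonic, 1 M) above the complex of the two partners at ωB97M-V/def2-TZVP//B3LYP-D3(BJ)/def2-SVP in the gas phase, and the blind forecast of 30.0 kcal/mol for the barrier in free energy (harmonic, 1 M) above the complex of the two partners at ωB97M-V/def2-TZVP//B3LYP-D3(BJ)/def2-SVP in the gas phase lies 4.2 kcal/mol under the calculated value.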